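I start with what is drawn: `COC(=O)[C@@H]1[C@@H](C(C)=O)[C@@H:8]2[N:4]=[N:1][C@H:5]1[CH:7]=[N:6]2>>COC(=O)[C@@H]1[C@@H](C(C)=O)[CH:8]=[N:6][CH:7]=[CH:5]1.[N:1]#[N:4]`. C5 and C8 are the two bridgeheads. C5 is bonded to the ring carbon bearing the ester group. C8 is bonded to the ring carbon bearing the acetyl group. N1 and N4 form one bridge, with a nitrogen-nitrogen double bond between them. C7 and N6 form a second two-atom bridge, with a carbon-nitrogen double bond.

Now the changes. C5-N1 breaks and N4-C8 breaks, so N1 and N4 leave as dinitrogen. C5-C7 rises to a double bond. C8-N6 rises to a double bond. N6-C7 drops to a single bond. The ring left behind has six atoms, one of them nitrogen, and the two carbons with the ester and acetyl groups stay saturated. As drawn, from left to right, this step is a retro-Diels-Alder loss of dinitrogen from the bicyclic adduct of an azine and an alkene.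

What should this cost, and what should it release? From the structures the forecaster reasoned that the new triple bond would more than repay the two carbon-nitrogen single bonds lost. It thought that the conjugated unit in the new ring and the escape from the rigid cage would add to the gain. The forecaster judged that the two saturated ring carbons would cap that gain. For the climb, the forecaster pictured an early and loose transition state, with both bonds breaking nearly synchronously. It expected the ester and acetyl groups to exert little electronic influence, since they would lie remote from the breaking bonds.

I need a scale now: energies are given in electronic energy at ωB97M-V/def2-TZVP//B3LYP-D3(BJ)/def2-SVP in the gas phase, unless something else is named, and a barrier is counted from the reactant at its lowest located minimum. I begin with the saddle point in bare electronic energy, where the calculation gives a barrier of 10.9 kcal/mol in electronic energy above the reactant at its lowest located minimum at ωB97M-V/def2-TZVP//B3LYP-D3(BJ)/def2-SVP in the gas phase. The blind forecast of 24.0 kcal/mol for the barrier in electronic energy above the reactant at its lowest located minimum at ωB97M-V/def2-TZVP//B3LYP-D3(BJ)/def2-SVP in the gas phase was 13.1 kcal/mol too high.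

Now I go through the kinds of energy, one at a time. Zero-point energy is the vibrational energy that a molecule keeps even in its lowest vibrational state. Adding it, I write down a barrier of 9.0 kcal/mol in electronic energy with zero-point energy above the reactant at its lowest located minimum at ωB97M-V/def2-TZVP//B3LYP-D3(BJ)/def2-SVP in the gas phase. For enthalpy I note a barrier of 9.2 kcal/mol in enthalpy above the reactant at its lowest located minimum at ωB97M-V/def2-TZVP//B3LYP-D3(BJ)/def2-SVP in the gas phase. Harmonic free energy comes next, with a barrier of 8.7 kcal/mol in free energy (harmonic, 1 atm) above the reactant at its lowest located minimum at ωB97M-V/def2-TZVP//B3LYP-D3(BJ)/def2-SVP in the gas phase. Treating the low modes separately, I arrive at a barrier of 8.8 kcal/mol in free energy (low modes after Grimme, 1 atm) above the reactant at its lowest located minimum at ωB97M-V/def2-TZVP//B3LYP-D3(BJ)/def2-SVP in the gas phase. The standard state is the last thing to change. For the harmonic treatment I have a barrier of 8.7 kcal/mol in free energy (harmonic, 1 M) above the reactant at its lowest located minimum at ωB97M-V/def2-TZVP//B3LYP-D3(BJ)/def2-SVP in the gas phase. For the Grimme treatment I have a barrier of 8.8 kcal/mol in free energy (low modes after Grimme, 1 M) above the reactant at its lowest located minimum at ωB97M-V/def2-TZVP//B3LYP-D3(BJ)/def2-SVP in the gas phase.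

Where does the step lead? The path closes with a reaction energy in electronic energy between the minima at the two ends of the path at ωB97M-V/def2-TZVP//B3LYP-D3(BJ)/def2-SVP in the gas phase that comes to -34.7 kcal/mol. The geometry level gives a reaction energy in electronic energy between the minima at the two ends of the path at B3LYP-D3(BJ)/def2-SVP in the gas phase that comes to -33.4 kcal/mol. The separated products give a reaction energy in electronic energy between the separate, relaxed molecules of the two sides at ωB97M-V/def2-TZVP//B3LYP-D3(BJ)/def2-SVP in the gas phase that comes to -32.5 kcal/mol. The blind forecast of -40.0 kcal/mol for the reaction energy in electronic energy between the separate, relaxed molecules of the two sides at ωB97M-V/def2-TZVP//B3LYP-D3(BJ)/def2-SVP in the gas phase was 7.5 kcal/mol too low.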